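Both members share one skeleton, drawn for the hydrogen member as `C[CH2:5][C:8](=O)/[CH:9]=[CH:2]\N` and for the amino member as `C[CH2:5][C:8](=O)/[C:9](N)=[CH:2]\N`. An ethyl group is attached through C5 to the carbonyl carbon C8. C8 is bonded to C9, and C9 is joined by a double bond to C2, which bears an amino group. Set beside the products `C[CH2:5][CH:2](N)[CH:9]=[C:8]=O` and `C[CH2:5][CH:2](N)[C:9](N)=[C:8]=O`, the reactants show what must change: C5-C8 breaks and C5-C2 forms, while C8-C9 rises to a double bond and C9-C2 drops to a single bond. The reacting atoms C5, C8, C9 and C2 make up a ring of four atoms at the transition state. The one position that varies is C9, which carries a hydrogen atom in one member and a second amino group in the other. C9 gains and loses no bond to C5; it stands next to both C8 and C2.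

The forecaster reasoned that an amino group on C9 would feed its lone pair into the neighbouring carbonyl group (a mistake, since that lone pair feeds the C9-C2 double bond and not the carbonyl) and would thereby stabilise the reactant. It reasoned that positive character should build at C2 in the transition state. To the forecaster, a group on the middle atom of the three-carbon unit could spread none of the charge at the two ends, and its donation would make C2 a poorer acceptor for the ethyl carbon. The amino member was therefore expected to gain nothing at the saddle point.

On the convention for the energies: unless something else is named, an energy here is an electronic energy at B3LYP-D3/TZVP in the gas phase, and a barrier is counted from the reactant as the data set optimised it on its own. The energies are the RGD1 data set's own, at B3LYP-D3/TZVP; the set assigned each saddle point to its reaction with a trained classifier and reports no path followed from any of them at a DFT level; bond orders and charges are ours, at B3LYP-D3(BJ)/def2-SVP on the data set's geometries. For the two barriers the calculation gives this result: the barrier in electronic energy at B3LYP-D3/TZVP in the gas phase (above the reactant as the data set optimised it on its own) of the amino member and that of the hydrogen member lie 0.5 kcal/mol apart, which counts as about the same. On which member has the advantage: the blind forecast that the hydrogen member would have the lower barrier does not hold: the barrier in electronic energy at B3LYP-D3/TZVP in the gas phase (above the reactant as the data set optimised it on its own) for the hydrogen member, 72.9 kcal/mol, and that for the amino member, 72.4 kcal/mol, are about the same.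

The next question concerns the two transition states; the bond orders are of Wiberg's kind, in the IAO basis and the charges are IAO charges, at B3LYP-D3(BJ)/def2-SVP on the data set's geometries. On the position of the saddle point between the two sides, the transition state is central in both members. For the migrating carbon and the two bonds that it exchanges, the calculation finds that the two members are about the same in the mean share of their change in bond order that the two forming and breaking bonds have made, the charge on C5 and the synchronicity, all at the transition state. C2 is the atom that receives the ethyl group, and there the charge on C2 at the transition state of the hydrogen member, 0.12 e, is more positive than that at the transition state of the amino member, 0.09 e. C8 is the atom that gives the ethyl group up, and there the charge on C8 at the transition state of the amino member, 0.34 e, is more negative than that at the transition state of the hydrogen member, 0.39 e. For the product side the calculation finds that the reaction energy in electronic energy at B3LYP-D3/TZVP in the gas phase (between the molecules of the two sides, each as the data set optimised it on its own) for the hydrogen member, 17.6 kcal/mol, is lower than that for the amino member, 22.1 kcal/mol.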